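`CC(C)C/[CH:8]=[CH:9]/[CH2:1][Si:5](F)(F)F`

A trifluorosilyl group stands on the methylene carbon C1 of the reactant, and Si5 is its silicon. C1 is joined to C9, and C9 is double-bonded to C8, which carries an isobutyl group and a hydrogen. Drawn with labels, the step is `CC(C)C/[CH:8]=[CH:9]/[CH2:1][Si:5](F)(F)F>>CC(C)C[C@@H:8]([CH:9]=[CH2:1])[Si:5](F)(F)F`. The step drawn here, read from left to right, is a 1,3-silyl shift of an allylsilane. The drawing requires that the Si5-C8 bond forms and the Si5-C1 bond breaks, while C1-C9 rises to a double bond and C9-C8 drops to a single bond. The product has silicon, the isobutyl group, a vinyl group and a hydrogen on C8, a stereocentre.

How high is the saddle point between these two structures? How does the number change with the kind of energy quoted, and with the place where the count begins?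

An answer needs a convention: energies are given in electronic energy at ωB97M-V/def2-TZVP//B3LYP-D3(BJ)/def2-SVP in the gas phase and a barrier is counted from the reactant at its lowest located minimum, unless something else is named. The bare electronic count gives a barrier that comes to 47.0 kcal/mol in electronic energy above the reactant at its lowest located minimum at ωB97M-V/def2-TZVP//B3LYP-D3(BJ)/def2-SVP in the gas phase. Including zero-point energy brings a barrier that comes to 46.3 kcal/mol in electronic energy with zero-point energy above the reactant at its lowest located minimum at ωB97M-V/def2-TZVP//B3LYP-D3(BJ)/def2-SVP in the gas phase. At the geometry level, going from electronic energy to electronic energy with zero-point energy at B3LYP-D3(BJ)/def2-SVP in the gas phase moves the barrier, counted from the reactant at its lowest located minimum, by 0.7 kcal/mol: the two values count as about the same. For the enthalpy, the calculation has a barrier that comes to 45.8 kcal/mol in enthalpy above the reactant at its lowest located minimum at ωB97M-V/def2-TZVP//B3LYP-D3(BJ)/def2-SVP in the gas phase. In the same comparison, going from electronic energy to enthalpy at B3LYP-D3(BJ)/def2-SVP in the gas phase lowers the barrier, counted from the reactant at its lowest located minimum, by 1.2 kcal/mol. The harmonic treatment of the free energy yields a barrier that comes to 47.8 kcal/mol in free energy (harmonic, 1 atm) above the reactant at its lowest located minimum at ωB97M-V/def2-TZVP//B3LYP-D3(BJ)/def2-SVP in the gas phase. Treating the low modes separately yields a barrier that comes to 47.2 kcal/mol in free energy (low modes after Grimme, 1 atm) above the reactant at its lowest located minimum at ωB97M-V/def2-TZVP//B3LYP-D3(BJ)/def2-SVP in the gas phase.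

The standard state of a free energy for dissolved species is the fixed reference concentration at which each species is taken to stand. On the molar standard state, the harmonic treatment comes to a barrier that comes to 47.8 kcal/mol in free energy (harmonic, 1 M) above the reactant at its lowest located minimum at ωB97M-V/def2-TZVP//B3LYP-D3(BJ)/def2-SVP in the gas phase. The low-mode treatment on that standard state comes to a barrier that comes to 47.2 kcal/mol in free energy (low modes after Grimme, 1 M) above the reactant at its lowest located minimum at ωB97M-V/def2-TZVP//B3LYP-D3(BJ)/def2-SVP in the gas phase.

From where is the barrier counted? A single molecule reacts here, and every count so far starts from the reactant at its lowest located minimum. The minimum at the reactant end of the path is a starting point of its own, and from it the saddle point stands at a barrier that comes to 46.7 kcal/mol in electronic energy above the minimum at the reactant end of the path at ωB97M-V/def2-TZVP//B3LYP-D3(BJ)/def2-SVP in the gas phase.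

Where does the step lead? The calculation finds a 4.1 kcal/mol reaction energy in electronic energy between the minima at the two ends of the path at B3LYP-D3(BJ)/def2-SVP in the gas phase. The step ends with a 5.1 kcal/mol reaction energy in electronic energy between the minima at the two ends of the path at ωB97M-V/def2-TZVP//B3LYP-D3(BJ)/def2-SVP in the gas phase.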